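Start with what sits on the atoms that will react. One partner is ammonia borane, `[BH3-:1][NH3+:2]`: boron B1 carries three hydrogens and is joined to nitrogen N2, which carries three of its own, and as drawn B1 bears the formal negative charge and N2 the formal positive one. Nothing else is attached to either atom. The other partner is the ketone `C[C:4](=[O:3])CCC(C)C`. Its carbonyl carbon C4 carries a methyl group on one side and, on the other, a chain of two methylene groups ending in an isopropyl group. The oxygen O3 is joined to C4 alone. The carbonyl is the one functional group in that molecule.

With one hydrogen on boron named H1 and one on nitrogen named H2, the reaction is `[BH3-:1][NH3+:2].CC(C)CC[C:4](C)=[O:3]>>[BH2:1][NH2:2].CC(C)CC[C@@H:4](C)[OH:3]`.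

Now count what has to happen. One hydrogen from each end of the boron-nitrogen unit passes to the ketone: H1 leaves boron and ends on carbon, and H2 leaves nitrogen and ends on oxygen. So two bonds form, H1-C4 and H2-O3, and two break, B1-H1 and H2-N2, and C4-O3 drops to a single bond. Both transfers are written in one step, with no intermediate drawn between them. The ketone becomes the alcohol `CC(C)CC[C@@H:4](C)[OH:3]`, whose C4 now holds four different groups: hydrogen, hydroxyl, methyl and the chain. It is drawn as one enantiomer. The other product is `BN`, with boron and nitrogen still joined, drawn with a single bond, each holding two hydrogens, and both formal charges gone.

The question for a chemist planning this reduction is how high the barrier of this step stands.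

Each number in a solvent rests on single points at the gas-phase geometries, in electronic energy at B3LYP-D3(BJ)/def2-SVP, and is set against the gas phase; the barrier is counted from the complex of the two partners; up to 0.5 kcal/mol counts as about the same.

The calculation finds a barrier of 13.8 kcal/mol in the gas phase.

In the conductor-like model acetonitrile raises the barrier by 3.7 kcal/mol and toluene raises it by 2.1 kcal/mol.

In SMD acetonitrile raises the barrier by 5.2 kcal/mol and toluene raises it by 2.4 kcal/mol.

For acetonitrile SMD leaves the barrier 1.5 kcal/mol above the conductor-like model's, the larger of the two gaps between the models.

Charges are IAO charges.

The named atoms are boron B1, nitrogen N2, carbon C4, oxygen O3 and the two transferred hydrogens H1 and H2, and at them H1-C4 and H2-O3 form, B1-H1 and H2-N2 break, and C4-O3 drops to a single bond.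

Signs aside, the named atoms bear 0.13 e less charge at the transition state than at the reactant end of the path.

Take 100 steps computed alike whose named atoms bear over 0.10 e less charge, signs aside, at the transition state: acetonitrile in the conductor-like model lowers the barrier in 31 of them, leaves it about the same in 35 and raises it in 34; this step is among the 34 with the higher barrier; in SMD acetonitrile raises this step's barrier.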